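`FC(F)(F)C(F)(F)[C:6](=[CH:10]/[CH:7]=[CH2:3])/[CH:11]=[CH:5]\[CH3:4]`

Bonds to sort out: H4-C3 has to be made and H4-C4 has to be broken, and the reaction as drawn is `FC(F)(F)C(F)(F)[C:6](=[CH:10]/[CH:7]=[CH2:3])/[CH:11]=[CH:5]\[CH3:4]>>FC(F)(F)C(F)(F)[C:6](/[CH:10]=[CH:7]\[CH3:3])=[CH:11]/[CH:5]=[CH2:4]`. As drawn, from left to right, this step is a [1,7]-sigmatropic hydrogen shift.

Note to self: read the reactant along its carbon chain, C3, C7, C10, C6, C11, C5, C4. That is seven carbons in an open chain, with double bonds at C7-C3, C6-C10 and C5-C11 and single bonds between them, so a conjugated triene. C3 is the methylene end: two hydrogens and a double bond to C7. C4 is the methyl end: three hydrogens, H4 among them, and a single bond to C5. C10, C7, C11 and C5 each carry one hydrogen. C6, the middle carbon of the chain, carries no hydrogen; its substituent is the pentafluoroethyl group, attached through that group's difluoromethylene carbon. This is the one substituent on the chain, and it stands on neither reacting end. Across the C6-C10 double bond, C7 and C11 are cis; across the C5-C11 double bond, C6 and C4 are cis.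

Now the bookkeeping. H4 leaves C4 and ends up on C3, so H4-C4 breaks and H4-C3 forms. C4-C5 rises to a double bond and C5-C11 drops to a single bond. C11-C6 rises to a double bond and C6-C10 drops to a single bond. C10-C7 rises to a double bond and C7-C3 drops to a single bond. Each of the six chain bonds changes its order, and the bond from C6 to the pentafluoroethyl group is untouched.

In the product, C3 is a methyl carbon bearing the former H4 and C4 is a methylene end, with the new double bonds at C4-C5, C11-C6 and C10-C7. Stripped of labels, both sides are one structure as drawn.

Counted from the reactant at its lowest located minimum; in this class one molecule passes through the saddle point; all at B3LYP-D3(BJ)/def2-SVP, geometries and harmonic frequencies too, as an ideal gas at 298.15 K and 1 atm. The Gibbs free energy of activation is the electronic barrier plus the changes in zero-point energy and thermal enthalpy, plus the entropy term, which is minus the temperature times the change in entropy. This reaction's barrier: 20.1 kcal/mol in electronic energy, 19.2 kcal/mol in free energy; the correction is -0.9 kcal/mol. 333 reactions of the class are counted: their median correction is -0.6 kcal/mol, and four of five run from -1.4 kcal/mol to 0.0 kcal/mol; here it lies inside that range. Taking 0.6 kcal/mol off the electronic barrier of each of these reactions gave the one in free energy to within 0.8 kcal/mol in at least four cases in five: the margin to keep. What the median correction gives here, 19.5 kcal/mol, misses the computed 19.2 kcal/mol by 0.3 kcal/mol: inside the margin. With the geometries unchanged, a better level, ωB97M-V/def2-TZVP, gives this step an electronic barrier of 27.6 kcal/mol.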